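Start with what sits on the reacting atoms in `CN(C)C(=O)[CH2:8][CH2:5][O:1][C:9](C)=[O:2]>>C[C:9]([OH:2])=[O:1].CN(C)C(=O)[CH:8]=[CH2:5]`. C8 is a methylene carbon: it bears two hydrogens, H8 among them, is bonded to C5, and carries the dimethylamide group through the amide carbonyl carbon. C5, right next to it, is a second methylene carbon, and it bears O1, the ester oxygen. C9 is the acetyl carbon: it carries a methyl group, O1 by a single bond and O2 by a double bond. As drawn, from left to right, this step is an ester pyrolysis (syn elimination of an acid from a carboxylic or carbonic ester).

My notes on the species. The reactant `CC(=O)OCCC(=O)N(C)C` is an acetate ester on an open chain: two methylene carbons run from the ester oxygen to the amide carbonyl carbon, and the amide nitrogen carries two methyl groups. It gives two molecules. One is acetic acid, `CC(=O)O`. The other is `C=CC(=O)N(C)C`, an amide whose carbonyl carbon now carries a vinyl group. All three species are neutral, with no formal charges as drawn.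

Now the bonds. One bond forms and two break. H8-O2 forms, H8-C8 breaks and C5-O1 breaks. The other three bonds on the list change order: C8-C5 rises to a double bond, O1-C9 rises to a double bond, and C9-O2 drops to a single bond. Keep track of the two oxygens, because the labels are easy to mix up. O2 is the carbonyl oxygen of the ester and ends as the hydroxyl oxygen of the acid, carrying the former H8. O1 is the ester oxygen on C5 and ends as the carbonyl oxygen of the acid. Both stay on C9 throughout. The methyl group on C9 and the dimethylamide group on C8 come through with their own bonds unchanged, and the second hydrogen on C8 and both hydrogens on C5 stay where they are.

In the reactant, H8, C8, C5, O1, C9 and O2 are bonded in a line. At the saddle point these reacting atoms form a ring of six atoms, with the amide carbonyl group s-cis to the forming C8-C5 double bond. What remains to pin down is where on the path that saddle point lies.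

Energies are electronic, at B3LYP-D3(BJ)/def2-SVP in the gas phase, counted from the minimum at the reactant end of the path; how far a bond has come means the share made of its change in Wiberg bond order between the path's two ends. This step's barrier is 40.8 kcal/mol and its reaction energy +11.5 kcal/mol. At the saddle point H8-O2 measures 1.16 Å (bond order 0.49), H8-C8 measures 1.47 Å (bond order 0.34) and C5-O1 measures 1.79 Å (bond order 0.52). 55%: so far, on the mean, the three forming and breaking bonds have come at the saddle point; over 208 steps of the class, computed alike, the median is 53%, and the middle eight tenths run from 50% to 55%: this step lies at the upper edge of that span, within a point of its end. These steps split at their median reaction energy, +8.8 kcal/mol: the less uphill half has its saddle points at a median of 52%, the other half at 53%: within a point of each other: in this class the two halves do not part; this step is of the more uphill half. Three classes computed alike, in the order of their median reaction energies, each with that median and with the median of how far the bonds have come at its saddle points: an addition of a singlet carbene to an alkyne (a cyclopropene forms), 112 steps: -65.7 kcal/mol, 25%; a [4+2] cycloaddition of an alpha-oxoketene with a carbonyl compound to a 1,3-dioxin-4-one, 136 steps: -22.6 kcal/mol, 24%; this step's class, 208 steps: +8.8 kcal/mol, 53%. Eight of ten or more of the steps of this step's class keep within 3 points of its median; allow for as much on a next step of the class.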